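I start with what is drawn. The reactant is `[H]/N=C(/C)[N:7](C)[O:6][CH3:4]`. N7 carries three things: a methyl group, the amidine carbon with its imine nitrogen and its own methyl group, and the oxygen O6. O6 in turn carries the methyl carbon C4. The product is `[H]/N=C(/C)[N+:7](C)([O-:6])[CH3:4]`. There N7 has four substituents and a formal positive charge, and O6 is bonded to N7 alone and has a formal negative charge. So the bookkeeping is short. C4-O6 breaks. C4-N7 forms. The methyl group moves from one atom to its direct neighbour, and the bond between N7 and O6 stays in place on both sides.

What would one expect from that alone? The forecaster reasoned that a saturated carbon shifting between two adjacent heteroatoms has no easy orbital route. It pictured the methyl carbon in a three-center bridge, and it expected the barrier to be very high for that reason. The forecaster thought that the charge-separated product and the lost delocalisation of the N7 lone pair into the amidine would add to the cost. The forecaster argued that this same cost should push the transition state toward the product side. On the sequence, the forecaster expected the carbon-oxygen bond to stretch as soon as N7 came near, and it thought the carbon-nitrogen bond would be completed only near the end. It expected one pass over one saddle point, with no intermediate.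

Now I walk the path. Two conventions before any number. For the energies, energies are given in electronic energy at B3LYP-D3(BJ)/def2-SVP in the gas phase, unless something else is named, and a barrier is counted from the minimum at the reactant end of the path. For the bonds, by bond order is meant the Wiberg bond order in the IAO basis.

I look at the start of the stretch, and I ask where C4 stands relative to its two partners there. 1% into the stretch of the path in which the bonds change, the electronic energy at B3LYP-D3(BJ)/def2-SVP in the gas phase stands at 39.6 kcal/mol above the minimum at the reactant end of the path; C4-N7 is 2.01 Å long (bond order 0.04), C4-O6 is 1.62 Å long (0.90).

Next question: where is the top? In the calculation, the transition state lies at 64% of the stretch of the path in which the bonds change. The climb comes out as a 77.5 kcal/mol barrier in electronic energy above the minimum at the reactant end of the path at B3LYP-D3(BJ)/def2-SVP in the gas phase. A single-point check on the same geometries yields a 76.0 kcal/mol barrier in electronic energy above the minimum at the reactant end of the path at ωB97M-V/def2-TZVP//B3LYP-D3(BJ)/def2-SVP in the gas phase. On the height, then: the blind forecast of 62.0 kcal/mol for the barrier in electronic energy above the minimum at the reactant end of the path at B3LYP-D3(BJ)/def2-SVP in the gas phase lies 15.5 kcal/mol under the calculated value.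

I move just past the top and look at the same two distances and bond orders again. 72% into the stretch of the path in which the bonds change, the electronic energy at B3LYP-D3(BJ)/def2-SVP in the gas phase stands at 76.5 kcal/mol above the minimum at the reactant end of the path; C4-N7 is 1.76 Å long (bond order 0.60), C4-O6 is 1.90 Å long (0.30).

How do the two bonds pace themselves across the stretch? For the breaking bond, C4-O6 reaches half of its change at 55% of the stretch of the path in which the bonds change. For the forming bond, C4-N7 reaches half of its change at 61% of that stretch. The blind forecast that C4-O6 would change before C4-N7 along the path has the numbers leaning in its favour: they put C4-O6 ahead, though not by enough on every measure for a firm call.

Where the saddle point sits between the two ends is the next thing to settle, and here the forecast that the transition state would be late does not hold: judged by how far the bond changes have come, the transition state is central.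

Last, the number of stages. As to the shape of the path, the forecast that the path would run in one stage holds: the path has a single stage.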